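`C/[CH:9]=[N+:4](/C)[O-:8].COC(=O)CC[C:6]#[CH:2]`

Two bonds have to be made: C9-C6 and O8-C2. None has to be broken outright, though the drawing changes elsewhere too. I write the step down before I do anything with it: `C/[CH:9]=[N+:4](/C)[O-:8].COC(=O)CC[C:6]#[CH:2]>>COC(=O)CC[C:6]1=[CH:2][O:8][N:4](C)[C@@H:9]1C`

As drawn, from left to right, this step is a 1,3-dipolar cycloaddition of a nitrone to an alkyne.

I read the left side atom by atom. C9 carries a hydrogen and a methyl group and is double-bonded to N4. N4 carries the formal plus charge, a second methyl group and O8. O8 carries the formal minus charge. In the other partner, C2 is the terminal carbon with its hydrogen. C6 is its neighbour, and C6 carries a chain of two methylene groups that ends in the ester group.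

Now the right side. C9 is bound to C6, and O8 is bound to C2. That pairing is settled by the labels, so I take it as given: the carbon with the chain meets C9, the carbon with the hydrogen meets O8. The new ring holds five atoms. The ester group stays outside it, at the end of its chain.

Then the bonds that stay but are drawn differently. C9-N4 drops to a single bond. C6-C2 is drawn triple on the left and double on the right. N4-O8 is drawn single on both sides. The formal charges on N4 and O8 are gone on the right. That is my inventory, and I move on.

I fix my terms now. The level is B3LYP-D3(BJ)/def2-SVP in the gas phase, the energies are given in electronic energy and a barrier is counted from the complex of the two partners, unless something else is named. The bond orders are of Wiberg's kind, in the IAO basis and the charges are IAO charges.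

What do C9-C6 and O8-C2 measure on the way, and what is the energy there? 25% of the way along the stretch of the path in which the bonds change, the electronic energy at B3LYP-D3(BJ)/def2-SVP in the gas phase lies 18.5 kcal/mol above the complex of the two partners; C9-C6 measures 2.41 Å (bond order 0.17), O8-C2 measures 2.21 Å (0.20).

Where does the transition state lie? The transition state is reached at 40% of the stretch of the path in which the bonds change.

How high is it? The calculation gives a barrier of 20.8 kcal/mol in electronic energy above the complex of the two partners at B3LYP-D3(BJ)/def2-SVP in the gas phase. Right beside it I put a barrier of 23.9 kcal/mol in electronic energy above the complex of the two partners at ωB97M-V/def2-TZVP//B3LYP-D3(BJ)/def2-SVP in the gas phase.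

Is the transition state early or late? At the transition state the two forming bonds stand, on average, at 32% of their change in bond order; under 40% counts as early and over 60% as late, so it is early; the per cent of the stretch measures something else, the place on the way.

The path runs in one stage.

What do C9-C6 and O8-C2 measure at a point past the transition state? 74% of the way along the stretch of the path in which the bonds change, the electronic energy at B3LYP-D3(BJ)/def2-SVP in the gas phase lies 0.3 kcal/mol above the complex of the two partners; C9-C6 measures 1.82 Å (bond order 0.78), O8-C2 measures 1.73 Å (0.77). At 74% of that stretch the path is not yet at its end: the energy there lies 37.9 kcal/mol above the minimum at the product end of the path. For the whole step I write down a reaction energy of -37.6 kcal/mol in electronic energy between the minima at the two ends of the path at B3LYP-D3(BJ)/def2-SVP in the gas phase.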